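`Cn1cc(OC(F)(F)F)[n:6][c:4]1[N:5]=[N+:2]=[N-:9]>>Cn1cc(OC(F)(F)F)[n:6]2[c:4]1[n:5][n:2][n:9]2`

`Cn1cc(C(F)(F)F)[n:6][c:4]1[N:5]=[N+:2]=[N-:9]>>Cn1cc(C(F)(F)F)[n:6]2[c:4]1[n:5][n:2][n:9]2`

The two reactions shown share their class: either one, taken from left to right as drawn, is an azide-tetrazole ring closure.

Both the trifluoromethoxy member and the trifluoromethyl member start from a five-membered ring of three carbon atoms and two nitrogen atoms, with a methyl group on one ring nitrogen. On the left-hand side of each, C4, the ring carbon between that methylated nitrogen and the second ring nitrogen, N6, carries an open azide chain, with N5 bonded to the ring, N2 in the middle and N9 at the free end. The right-hand side of each holds the same atoms and one bond that the left-hand side lacks: N6-N9 forms, between the free end of the chain and the ring nitrogen. No bond is gone. The formal charges of the chain, plus on N2 and minus on N9, are absent on the right-hand side. Each product has a new five-membered ring of four nitrogen atoms and one carbon atom, fused to the original ring. The one group changed is the substituent on the ring carbon bonded to N6: a trifluoromethoxy group, attached through oxygen, in the trifluoromethoxy member, and a trifluoromethyl group, attached through carbon, in the trifluoromethyl member. On both sides of each reaction it stands on that carbon, next to N6.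

The structures of reactants and products were optimised once, in the gas phase, and both media use them; two reaction energies within 1.0 kcal/mol of each other are too close to call; otherwise the more negative one is named as the lower; for both members the reaction energy is taken between the reactant and the product, each at its lowest located minimum, right-hand side less left-hand side; only the medium changes; the reaction energies stay electronic and at B3LYP-D3(BJ)/def2-SVP.

For the reaction energy in the gas phase the calculation returns 17.4 kcal/mol for the trifluoromethoxy member and 14.9 kcal/mol for the trifluoromethyl member; the difference comes to 2.5 kcal/mol, and the lower value belongs to the trifluoromethyl member.

In a conductor-like polarizable continuum model of acetonitrile the trifluoromethoxy member shows a reaction energy of 11.5 kcal/mol, the trifluoromethyl member one of 9.3 kcal/mol, so that the trifluoromethyl member lies 2.2 kcal/mol lower.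

The difference, the trifluoromethyl member's reaction energy less the trifluoromethoxy member's, is what a formal exchange would cost or give: the trifluoromethyl member's reaction forwards together with the trifluoromethoxy member's backwards.

As the medium changes, the trifluoromethoxy member's reaction energy shifts by -5.9 kcal/mol, the trifluoromethyl member's by -5.6 kcal/mol: the difference goes from -2.5 kcal/mol to -2.2 kcal/mol, a change of 0.3 kcal/mol.

Within the class (217 counted pairs from 176 reactions), one reaction energy shifts by 5.8 kcal/mol and a pair's difference by 0.4 kcal/mol (median sizes); in eight pairs out of ten the difference changes by 0.7 kcal/mol at most; of 57 pairs with a lower member in the gas phase, that member is still the lower in the conductor-like model of acetonitrile in 43, the other one in none, and the call is too close in 14; this pair is part of that count.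

If a further pair from the class is to be judged, take the difference in the conductor-like model of acetonitrile to be its value in the gas phase: within 0.7 kcal/mol of that value eight times out of ten; the ranking is kept in 43 of 57 ranked pairs; one reaction energy alone shifts by 5.8 kcal/mol in the median, at least double the 0.4 kcal/mol of a difference; agreement between the two settings is counted; the accuracy of the continuum model is a separate matter.

This pair's own difference changes by 0.3 kcal/mol between the two settings, within the rule's 0.7 kcal/mol; and the trifluoromethyl member keeps the lower reaction energy from the gas phase to the conductor-like model of acetonitrile.

How often such an estimate holds was counted on some computed cases of the class; for further cases it may hold less often.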